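Which number is the barrier of this step, when one saddle point can be quoted as several different figures?

Start with the drawing and leave the numbers aside for a moment. The step reads `Clc1ccc([C:4]2([C:1](=[O:5])[N-:3][Br:9])CC2)cc1>>Clc1ccc([C:4]2([N:3]=[C:1]=[O:5])CC2)cc1.[Br-:9]`. On the left, C1 is a carbonyl carbon, double-bonded to O5 and single-bonded to N3. N3 carries the negative charge and the bromine Br9. C1 is also bonded to C4, and C4 bears a chlorophenyl group and belongs to a small ring. That small ring has three carbon atoms.

As drawn, from left to right, this step is a Hofmann rearrangement of an N-haloamide anion to an isocyanate and a halide ion.

Reading across the arrow, C4-N3 forms, C4-C1 breaks and N3-Br9 breaks, and the bromine departs as bromide. C1-N3 rises to a double bond. In the product, N3, C1 and O5 make up the isocyanate group on the ring carbon C4.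

Two questions stay open. How high is the saddle point between these two ends, and how does its figure move as we go from one kind of energy to the next? Every figure below belongs to that one saddle point.

One convention comes ahead of any height: energies are given in electronic energy at ωB97M-V/def2-TZVP//B3LYP-D3(BJ)/ma-def2-SVP (with p functions on hydrogen) in a conductor-like polarizable continuum model of water and a barrier is counted from the reactant at its lowest located minimum, unless something else is named; the geometries were optimised in that medium too.

On that footing the calculation finds an 18.1 kcal/mol barrier in electronic energy above the reactant at its lowest located minimum at ωB97M-V/def2-TZVP//B3LYP-D3(BJ)/ma-def2-SVP (with p functions on hydrogen) in a conductor-like polarizable continuum model of water. The vibrations enter next, and their ground-state contribution brings us to a 16.5 kcal/mol barrier in electronic energy with zero-point energy above the reactant at its lowest located minimum at ωB97M-V/def2-TZVP//B3LYP-D3(BJ)/ma-def2-SVP (with p functions on hydrogen) in a conductor-like polarizable continuum model of water. Thermal terms then take us to a 16.8 kcal/mol barrier in enthalpy above the reactant at its lowest located minimum at ωB97M-V/def2-TZVP//B3LYP-D3(BJ)/ma-def2-SVP (with p functions on hydrogen) in a conductor-like polarizable continuum model of water. Entropy is the next ingredient, and with it the saddle point stands at a 16.3 kcal/mol barrier in free energy (harmonic, 1 atm) above the reactant at its lowest located minimum at ωB97M-V/def2-TZVP//B3LYP-D3(BJ)/ma-def2-SVP (with p functions on hydrogen) in a conductor-like polarizable continuum model of water.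

Soft vibrations can be handled differently. The treatment after Grimme places each vibration's entropy between that of a harmonic oscillator and that of a free rotor, the softer the vibration the closer to the rotor, while zero-point energy and enthalpy stay harmonic. With that treatment the saddle point stands at a 16.2 kcal/mol barrier in free energy (low modes after Grimme, 1 atm) above the reactant at its lowest located minimum at ωB97M-V/def2-TZVP//B3LYP-D3(BJ)/ma-def2-SVP (with p functions on hydrogen) in a conductor-like polarizable continuum model of water.

The last setting to turn is the standard state. The harmonic route then gives a 16.3 kcal/mol barrier in free energy (harmonic, 1 M) above the reactant at its lowest located minimum at ωB97M-V/def2-TZVP//B3LYP-D3(BJ)/ma-def2-SVP (with p functions on hydrogen) in a conductor-like polarizable continuum model of water. The route after Grimme gives a 16.2 kcal/mol barrier in free energy (low modes after Grimme, 1 M) above the reactant at its lowest located minimum at ωB97M-V/def2-TZVP//B3LYP-D3(BJ)/ma-def2-SVP (with p functions on hydrogen) in a conductor-like polarizable continuum model of water.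

Where does the step lead? The step has a reaction energy of -39.5 kcal/mol in electronic energy between the minima at the two ends of the path at ωB97M-V/def2-TZVP//B3LYP-D3(BJ)/ma-def2-SVP (with p functions on hydrogen) in a conductor-like polarizable continuum model of water. The same path has a reaction energy of -42.5 kcal/mol in electronic energy between the minima at the two ends of the path at B3LYP-D3(BJ)/ma-def2-SVP (with p functions on hydrogen) in a conductor-like polarizable continuum model of water.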